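`CC(=O)[CH:8](C(C)=O)[CH2:1][S@@:4](C)=[O:2]`

Two acetyl groups sit on C8, along with H8 and the methylene carbon C1; right next to that, C1 is bonded to S4, which carries a methyl group and O2: `CC(=O)[CH:8](C(C)=O)[CH2:1][S@@:4](C)=[O:2]>>CC(=O)[C:8](C(C)=O)=[CH2:1].C[S:4][OH:2]`. The step drawn here, read from left to right, is a sulfoxide syn elimination.

Left side, one molecule: a diketone whose two carbonyl carbons both hang on C8, with the sulfoxide arm on the same carbon through C1. Right side, two molecules. One is an alkene, with the two acetyl groups on C8 and a terminal methylene at C1. The other is a small sulfur compound: a methyl group on S4, S4 bonded to O2, and O2 capped by H8. Bond changes as drawn: H8-O2 forms, H8-C8 breaks, C1-S4 breaks. H8 passes from C8 to O2. C8-C1 rises to a double bond. Neighbour count on the right side: C8 has three, all carbons; C1 has one heavy neighbour, C8; S4 has two, the methyl carbon and O2. O2 is drawn double to S4 on the left and single to S4 on the right. S4 is a stereocentre on the left, marked as such in the drawing; on the right it bears no such mark.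

Each reaction energy is taken between the separate, relaxed molecules of the two sides; the comparison is of electronic energies in the gas phase; the two levels differ in how the energy is computed, not in the structures: the geometries are those of B3LYP-D3(BJ)/def2-SVP. The reaction energy of this step is 13.4 kcal/mol at B3LYP-D3(BJ)/def2-SVP, 20.0 kcal/mol at ωB97M-V/def2-TZVP; that is a shift of +6.6 kcal/mol. Within the class, over 121 counted steps, the shift has a median of +6.0 kcal/mol, eight of ten from +4.6 kcal/mol to +7.3 kcal/mol; this step, not one of those counted, lies inside that span. For a further step of this class, the reaction energy at ωB97M-V/def2-TZVP is estimated as the one at B3LYP-D3(BJ)/def2-SVP plus 6.0 kcal/mol, allowing 1.4 kcal/mol, that span's farthest reach from its median; the margin tells how well the one level can stand in for the other in this class, not how accurate either is. Worked on this step, 13.4 kcal/mol plus 6.0 kcal/mol makes 19.4 kcal/mol, against 20.0 kcal/mol at ωB97M-V/def2-TZVP; the two values lie 0.6 kcal/mol apart, inside the margin; if the 6.0 kcal/mol is left out, the gap comes to 6.6 kcal/mol.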